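Which groups sit on or next to the reacting atoms in `COCc1cccc[c:1]1[N+:9]#[C-:6]>>COCc1cccc[c:1]1[C:6]#[N:9]`? C1 is a carbon of a benzene ring, and it carries the isocyanide group through N9. The ring carbon next to C1 carries a methoxymethyl group: a methylene joined to an oxygen, which in turn is joined to a methyl group. That oxygen stands three bonds from C1. The other ring neighbour of C1 bears a hydrogen, as do the three ring carbons beyond it.

The step drawn here, read from left to right, is a rearrangement of an isocyanide to a nitrile.

What do the reacting atoms look like as drawn? N9 is bonded to C1 and, by a triple bond, to C6. N9 carries a formal positive charge. C6 is a terminal carbon with a formal negative charge, and N9 is its one neighbour. The two formal charges stand on adjacent atoms, and the molecule as a whole is neutral.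

Which bonds change? C1-C6 forms and C1-N9 breaks, so both changes meet at C1. C6 and N9 are joined by a triple bond on both sides of the arrow. The methoxymethyl group and the four ring hydrogens are drawn unchanged, and reactant and product hold the same atoms, with one molecule on each side.

What is new in the product? C1 now bears a cyano group through C6, and N9 stands at the free end of that group. Neither C6 nor N9 carries a formal charge.

Gas phase, electronic energies, barriers from the reactant at its lowest located minimum; the geometries come from B3LYP-D3(BJ)/def2-SVP. -4.9 kcal/mol: by so much this step's barrier moves from B3LYP-D3(BJ)/def2-SVP, 40.9 kcal/mol, to ωB97M-V/def2-TZVP, 36.0 kcal/mol. Over 192 steps of the class, computed alike, that change has a median of -5.0 kcal/mol; its middle eight tenths run from -5.7 kcal/mol to -4.8 kcal/mol: this step lies inside that span. In eight of ten or more of these steps the class's median, added to the barrier at B3LYP-D3(BJ)/def2-SVP, gave the barrier at ωB97M-V/def2-TZVP to within 0.7 kcal/mol: on a next step of the class computed alike allow for that much. This step's own sum, 35.9 kcal/mol, misses its barrier at ωB97M-V/def2-TZVP by 0.1 kcal/mol: within the allowance.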